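Let us put the step on the board: `C[N:3]=[N+:6]=[N-:8].Brc1ccc(C[C:2]#[CH:1])cc1>>C[n:3]1[n:6][n:8][cH:1][c:2]1Cc1ccc(Br)cc1`. Two bonds have to be made, N3-C2 and N8-C1, and no atom leaves either molecule. N3-N6, N6-N8 and C2-C1 are drawn double, double and triple on the left, and on the right they stand in a five-membered ring with the two new bonds. N3 keeps its methyl group, C2 keeps its methylene link to the bromophenyl ring, and C1 keeps its hydrogen. At the saddle point the reacting atoms form a ring of five. The step drawn here, read from left to right, is a 1,3-dipolar cycloaddition of an azide to an alkyne. One molecule of each partner goes in and one molecule comes out.

Now we have one saddle point, and several numbers that can be called its barrier. How high does it stand above the two separated molecules? How much does that height move when we keep the structures and change the method? And what happens to it once a continuum surrounds the molecules?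

We need a convention on the board: unless the sentence names something else, read every energy as electronic energy at ωB97M-V/def2-TZVP on geometries from B3LYP-D3(BJ)/def2-SVP in the gas phase and every barrier as measured from the separated molecules. For our saddle point the calculation gives an 18.1 kcal/mol barrier in electronic energy above the separated molecules at ωB97M-V/def2-TZVP//B3LYP-D3(BJ)/def2-SVP in the gas phase.

Now we keep the saddle point and go through the other methods beside it. Keeping the structures of the saddle point and of the minima on both sides as B3LYP-D3(BJ)/def2-SVP gave them, the barrier in electronic energy above the separated molecules in the gas phase is 11.9 kcal/mol at B3LYP-D3(BJ)/def2-SVP, 11.8 kcal/mol at PBE0-D3(BJ)/def2-SVP, 15.8 kcal/mol at ωB97X-D/def2-SVP, 20.1 kcal/mol at ωB97X-D/def2-TZVP and 18.1 kcal/mol at ωB97M-V/def2-TZVP. Each of these can be read against the method that produced the geometries. From B3LYP-D3(BJ)/def2-SVP to PBE0-D3(BJ)/def2-SVP//B3LYP-D3(BJ)/def2-SVP the barrier, counted from the separated molecules, moves by 0.1 kcal/mol: the two values count as about the same; both barriers are in electronic energy in the gas phase. Next, from B3LYP-D3(BJ)/def2-SVP to ωB97X-D/def2-SVP//B3LYP-D3(BJ)/def2-SVP the barrier, counted from the separated molecules, rises by 3.9 kcal/mol; both barriers are in electronic energy in the gas phase. Then, from B3LYP-D3(BJ)/def2-SVP to ωB97X-D/def2-TZVP//B3LYP-D3(BJ)/def2-SVP the barrier, counted from the separated molecules, rises by 8.2 kcal/mol; both barriers are in electronic energy in the gas phase.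

Last come the continuum models, again with the method of the geometries as the reference. At B3LYP-D3(BJ)/def2-SVP, in electronic energy, a conductor-like polarizable continuum model of acetonitrile in place of the gas phase raises the barrier, counted from the separated molecules, by 2.3 kcal/mol, and at B3LYP-D3(BJ)/def2-SVP, in electronic energy, the SMD (solvation model based on density) continuum model of acetonitrile in place of the gas phase raises the barrier, counted from the separated molecules, by 1.4 kcal/mol. With the second solvent, at B3LYP-D3(BJ)/def2-SVP, in electronic energy, a conductor-like polarizable continuum model of toluene in place of the gas phase raises the barrier, counted from the separated molecules, by 1.3 kcal/mol, and at B3LYP-D3(BJ)/def2-SVP, in electronic energy, the SMD (solvation model based on density) continuum model of toluene in place of the gas phase moves the barrier, counted from the separated molecules, by 0.3 kcal/mol: the two values count as about the same.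

Where does the step lead? The path ends with a reaction energy that comes to -69.3 kcal/mol in electronic energy between the minima at the two ends of the path at B3LYP-D3(BJ)/def2-SVP in the gas phase. The step also shows a reaction energy that comes to -70.7 kcal/mol in electronic energy between the minima at the two ends of the path at ωB97M-V/def2-TZVP//B3LYP-D3(BJ)/def2-SVP in the gas phase.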